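Let us start with what stands on the board. The reactant is `[H]/N=C(N)\N=N\N(C)C`, and with labels it reads `[H]/[N:5]=[C:4](N)\[N:8]=[N:2]\N(C)C`. N5 is an imine nitrogen that carries a hydrogen, and it is double-bonded to C4. C4 also bears an amino group and is singly bonded to N8. N8 is double-bonded to N2, and N2 holds a dimethylamino group. So we have a chain of four reacting atoms, N5, C4, N8 and N2, with a nitrogen at each end.

The product is `CN(C)[n:2]1[nH:5][c:4](N)[n:8]1`. Here N2-N5 forms, and that closes the chain. The dimethylamino group stays on N2, the hydrogen stays on N5, the amino group stays on C4. At the saddle point the reacting atoms form a ring of four atoms.

We located the saddle point and the minima on both sides of it at B3LYP-D3(BJ)/def2-SVP; the other levels are single points on those geometries. What is open for us now? How high is the climb to this saddle point at the level of the geometries? What do the other two levels give for the same climb? And where does the product end lie against the reactant end?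

Before any energy goes on the board we fix the convention: energies are given in electronic energy at B3LYP-D3(BJ)/def2-SVP in the gas phase, unless something else is named, and a barrier is counted from the minimum at the reactant end of the path.

For the climb, the calculation gives this: on the geometries optimised at B3LYP-D3(BJ)/def2-SVP, the saddle point's and those of the minima on both sides, the barrier in electronic energy above the minimum at the reactant end of the path in the gas phase comes to 53.6 kcal/mol at B3LYP-D3(BJ)/def2-SVP, 55.1 kcal/mol at M06-2X/def2-TZVP and 53.2 kcal/mol at ωB97M-V/def2-TZVP.

Now the reaction energies, one level after the other. At the level of the geometries the calculation gives a reaction energy of 51.1 kcal/mol in electronic energy between the minima at the two ends of the path at B3LYP-D3(BJ)/def2-SVP in the gas phase. Next we write down a reaction energy of 48.1 kcal/mol in electronic energy between the minima at the two ends of the path at M06-2X/def2-TZVP//B3LYP-D3(BJ)/def2-SVP in the gas phase. The third entry is a reaction energy of 46.7 kcal/mol in electronic energy between the minima at the two ends of the path at ωB97M-V/def2-TZVP//B3LYP-D3(BJ)/def2-SVP in the gas phase.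

That leaves the shifts of the barrier against the level of the geometries, in the same order. As for the first of them, going from B3LYP-D3(BJ)/def2-SVP to M06-2X/def2-TZVP//B3LYP-D3(BJ)/def2-SVP, in electronic energy in the gas phase, raises the barrier, counted from the minimum at the reactant end of the path, by 1.6 kcal/mol. As for the second, going from B3LYP-D3(BJ)/def2-SVP to ωB97M-V/def2-TZVP//B3LYP-D3(BJ)/def2-SVP, in electronic energy in the gas phase, moves the barrier, counted from the minimum at the reactant end of the path, by 0.3 kcal/mol, which counts as about the same.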